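`C[C:5](C)=[N+:9]=[N-:4].Fc1c(F)c(F)c(C[C:7]#[CH:1])c(F)c1F`

Two bonds have to be made here, C5-C1 and N4-C7, and the reaction as drawn is `C[C:5](C)=[N+:9]=[N-:4].Fc1c(F)c(F)c(C[C:7]#[CH:1])c(F)c1F>>C[C:5]1(C)[N:9]=[N:4][C:7](Cc2c(F)c(F)c(F)c(F)c2F)=[CH:1]1`. The step drawn here, read from left to right, is a 1,3-dipolar cycloaddition of a diazo compound to an alkyne.

Start with the left-hand molecule and read it atom by atom. C5 is the carbon of the diazo group, and it carries two methyl groups. N9 is the central nitrogen, with the formal positive charge, and N4 is the terminal nitrogen, with the formal negative charge. Now take the other molecule. C1 is the terminal alkyne carbon and carries one hydrogen. C7 is the inner alkyne carbon, and it carries a methylene group, which joins it to a benzene ring with five fluorine atoms.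

Now pair the atoms up, and keep your eye on the labels. C5 goes to C1, and N4 goes to C7. The two methyl groups stay on C5, the hydrogen stays on C1, and the methylene group with its fluorinated ring stays on C7. The drawn product holds a ring of five atoms, with N9 and N4 side by side and C7 and C1 side by side. Across the arrow, C5-N9 drops to a single bond, and C1-C7 drops to a double bond. N9-N4 is drawn double on both sides of the arrow.

The structures end there, and the rest comes from the calculation. For the energies, take the setting, unless another is named: electronic energy, B3LYP-D3(BJ)/def2-SVP, the gas phase, with a barrier measured from the complex of the two partners. By bond order is meant the Wiberg bond order in the IAO basis.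

Now follow the path from the reactant end. Where do C5, C1, N4 and C7 stand, and what is the energy, at the start of the stretch in which the bonds change? At 1% of the stretch of the path in which the bonds change, the electronic energy at B3LYP-D3(BJ)/def2-SVP in the gas phase is 10.7 kcal/mol above the complex of the two partners, with C5-C1 at 2.59 Å (bond order 0.06), N4-C7 at 2.69 Å (0.05).

Where does the transition state lie? The transition state comes at 30% of the stretch of the path in which the bonds change.

How high is the transition state? The calculation puts the climb at a 17.2 kcal/mol barrier at B3LYP-D3(BJ)/def2-SVP in the gas phase, in electronic energy, above the complex of the two partners. Beside it stands a 17.1 kcal/mol barrier at ωB97M-V/def2-TZVP//B3LYP-D3(BJ)/def2-SVP in the gas phase, in electronic energy, above the complex of the two partners.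

How much of the change in bond order has been made at the transition state? The two forming bonds have made 24% of their change in bond order at the transition state, on average: by that measure (under 40% early, over 60% late) it is early; where it lies on the way, in per cent of the stretch, is another measure.

Going on, the path has a single stage.

Now return to C5-C1 and N4-C7. What do these two bonds look like at a point on the far side of the transition state? At 75% of the stretch of the path in which the bonds change, the electronic energy at B3LYP-D3(BJ)/def2-SVP in the gas phase is 16.7 kcal/mol below the complex of the two partners, with C5-C1 at 1.69 Å (bond order 0.89), N4-C7 at 1.90 Å (0.74).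

Note that the point at 75% of that stretch is not the path's end: its energy stands 32.0 kcal/mol above the minimum at the product end of the path. The step as a whole comes with a reaction energy of -48.7 kcal/mol at B3LYP-D3(BJ)/def2-SVP in the gas phase, in electronic energy, between the minima at the two ends of the path.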